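The groups next to the metal come first, and the step shows them: `[Rh+2:1]<-1<-2<-3<-4(<-[n:4]5ccccc5-c5[cH:5]c(N(C)C)cc(n5)-c5cnccc5)([O:2]C(C(C)(C)C)=[O:6])<-[c]5(C)[c]4([c-]1([c]3(C)[c]25C)C)C>>[Rh+2:1]<-1<-2<-3<-4<-5([c:5]6c(nc(cc6N(C)C)-c6cnccc6)-c6cccc[n:4]65)(<-[c]5([c-]4(C)[c]3([c]1([c]25C)C)C)C)<-[O:2]=C(C(C)(C)C)[OH:6]`. In the starting complex Rh1 holds pentamethylcyclopentadienyl and pivalate, and N4 of a pyridyl ring holds it as well. O2 of the pivalate lies on the metal and O6 stays free. C5 carries H5 on a central pyridine ring, between the carbon bearing the pyridyl group of N4 and the carbon bearing dimethylamino, and that ring has a further pyridyl group. The drawing shows a metalation of an aromatic carbon by rhodium, with the proton passed to a bound carboxylate. By the drawing, Rh1-C5 and H5-O6 form, and C5-H5 breaks. At the start C5 is within reach of Rh1, a contact that is not drawn. The neural network potential OrbMol v2 provided both energies and geometries. The whole holds a single positive charge in all, and no counterion was included. This is one step of the cycle, from a complex taken as formed. Opening the carboxylate chelate comes before this step and is not in the barrier.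

The forecast came first, with the drawing, the kind of step and a note on the starting form before it, and no number. The forecaster saw a cationic half-sandwich with a strongly donating methylated ring, held by N4 and by O2 of a pivalate bound through one arm, which left O6 free as an internal base. With C5 already touching Rh1, it judged most of the cost of bringing the arene up and opening the carboxylate already paid, and it took the barrier to cover only passing H5 to O6 while O2 stayed on the metal and became a carbonyl donor. It reasoned that the dimethylamino group beside C5 pushed electron density into that carbon, making it a better donor toward the electrophilic metal and favouring an early saddle point. The same group crowded the methylated ring and the new chelate with N4 carried some strain, so it took the gain as partly offset, and it set the tertiary butyl group aside as far from the reaction centre. For a gas-phase cation with a tight, ion-free path, it settled on a modest barrier from the starting minimum. At the saddle point it pictured the bond from Rh1 to C5 almost formed and C5-H5 clearly stretched, with the proton still nearer carbon than O6.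

OrbMol v2 imitates ωB97M-V/def2-TZVPD; a small network taught at that level on like steps corrected its electronic energies. Zero-point energy is missing from the electronic energies, while a hydrogen moves in this step. Numbers mean gas-phase electronic energy, counted from the first minimum. The step has a 9.7 kcal/mol barrier. One initial conformer underlies the barrier. For the barrier the guess came to 10.5 kcal/mol, 0.8 kcal/mol too high. The end lies at 0.6 kcal/mol against the start, which counts as level.

Rh1-C5 moves from 2.39 Å before the step to 2.19 Å at the transition state and to 2.07 Å after the step. The forecast of 2.16 Å for Rh1-C5 at the saddle proved 0.03 Å too short. Before the step C5-H5 is 1.09 Å, at the saddle point 1.38 Å. The guess for C5-H5 in the transition state, 1.33 Å, lay 0.05 Å too short. H5-O6 moves from 1.25 Å in the transition structure to 0.99 Å after the step. The guess that the proton would still be nearer carbon than O6 at the saddle point did not hold. At the saddle point the angle C5-H5-O6 comes to 176°. Rh1-O2 moves from 2.07 Å through 2.11 Å at the saddle point to 2.17 Å. At the saddle point the angle O2-Rh1-C5 comes to 96°. At the saddle point the angle N4-Rh1-C5 is 77°, after the step 79°.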